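The reaction `COC(=O)[CH:8]=[N+:9]=[N-:5].COC[C:2](C)=[S:7]>>COC[C@@:2]1(C)[N:5]=[N:9][C@@H:8](C(=O)OC)[S:7]1` has to make the bonds C8-S7 and N5-C2, and it breaks no bond outright: C8-N9 and S7-C2 each drop to a single bond. The step drawn here, read from left to right, is a 1,3-dipolar cycloaddition of a diazo compound to a thiocarbonyl group. The diazo partner, `COC(=O)[CH:8]=[N+:9]=[N-:5]`, holds the chain of three atoms C8, N9 and N5, with C8-N9 and N9-N5 both drawn as double bonds. The middle nitrogen N9 carries the formal positive charge and the terminal nitrogen N5 the formal negative charge. C8 bears one hydrogen and the methyl ester group, whose carbonyl carbon is joined directly to C8. The partner `COC[C:2](C)=[S:7]` has its reacting double bond between C2 and the terminal sulfur S7. C2 bears a methyl group and a methoxymethyl group, and the ether oxygen of that second group stands one carbon away from C2. Neither the ester group nor the methoxymethyl group has a bond that changes as drawn. The ends of the chain meet the ends of the thiocarbonyl group, C8 at S7 and N5 at C2, and N9 gains no bond to the other molecule. The product `COC[C@@:2]1(C)[N:5]=[N:9][C@@H:8](C(=O)OC)[S:7]1` is a neutral five-membered ring, running C2, N5, N9, C8, S7 and back to C2, with no formal charges left. Its one double bond is N9-N5, drawn double on both sides of the reaction. C8 now bears S7, N9, the hydrogen and the ester group; C2 bears S7, N5, the methyl group and the methoxymethyl group. Both are stereocentres, each drawn with a defined configuration. On geometries from B3LYP-D3(BJ)/def2-SVP throughout: electronic energies in the gas phase, with barriers from the separated molecules. This step's barrier is 4.8 kcal/mol at B3LYP-D3(BJ)/def2-SVP and 9.6 kcal/mol at ωB97M-V/def2-TZVP: it moves by +4.8 kcal/mol. Of its class 34 steps are computed alike: for them that move has a median of +4.2 kcal/mol, and eight of ten lie between +3.2 kcal/mol and +4.8 kcal/mol: this step lies at the upper edge of that span. For a next step of this class computed alike: add the class's median to the barrier at B3LYP-D3(BJ)/def2-SVP and allow for 1.0 kcal/mol: in eight of ten or more of these steps the sum lay that near the barrier at ωB97M-V/def2-TZVP. On this step itself 4.8 kcal/mol with the median added gives 9.0 kcal/mol, 0.6 kcal/mol from the 9.6 kcal/mol at ωB97M-V/def2-TZVP: within that allowance; taken as it is, the barrier at B3LYP-D3(BJ)/def2-SVP misses that at ωB97M-V/def2-TZVP by 4.8 kcal/mol; this step is one of the 34 steps counted.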